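`COC(=O)[N-:8]/[N+:7](C)=[N:1]/C.C[C:6]#[C:3]Br>>COC(=O)[N:8]1[N:7](C)[N:1](C)[C:6](C)=[C:3]1Br`

`C/[N:1]=[N+:7](\C)[N-:8]C.C[C:6]#[C:3]Br>>C[N:1]1[N:7](C)[N:8](C)[C:3](Br)=[C:6]1C`

One class holds both reactions shown: taken from left to right as drawn, either one is a 1,3-dipolar cycloaddition of an azimine to an alkyne.

A single group separates the two reactions: N8 bears a methoxycarbonyl group in the methoxycarbonyl member and a methyl group in the methyl member. The left-hand side of each member holds two molecules. One is the azimine, an open chain of N1, N7 and N8, with a formal positive charge on N7 and a formal negative charge on N8. The other is the alkyne, with a methyl group on C6 and bromine on C3. The right-hand side of each member is one neutral molecule, a five-membered ring of N8, N7, N1, C6 and C3. Two bonds are new there: N1-C6 and N8-C3. No bond between two atoms is gone. N1-N7 drops to a single bond, and C6-C3, a triple bond on the left-hand side, is a double bond on the right-hand side. The changed group stands directly on N8 on both sides, and N8 is an atom whose bonds change: it is one end of the azimine chain on the left-hand side and a ring atom bonded to N7 and C3 on the right-hand side. From N1 and C6, the group stands further off.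

Either member's reaction energy is a difference between the separate, relaxed molecules of the two sides: right-hand side less left-hand side; structures are not part of the comparison: reactants and products are those of B3LYP-D3(BJ)/def2-SVP, and so are the harmonic frequencies; the four reaction energies are computed at B3LYP-D3(BJ)/def2-SVP for the gas phase; lower means further towards the negative; at 1.0 kcal/mol or less apart, two reaction energies are too close to call; in the free energies the temperature is 298.15 K and each molecule is an ideal gas at 1 atm; a product that is one molecule has less free motion than the two reactants had, and only the free energy counts that loss of entropy. Taken in electronic energy, the reaction energy is -64.7 kcal/mol in the methoxycarbonyl member's case and -57.9 kcal/mol in the methyl member's; the methoxycarbonyl member's reaction energy is the lower of the two, by 6.8 kcal/mol. In free energy the methoxycarbonyl member shows a reaction energy of -48.2 kcal/mol, the methyl member one of -41.9 kcal/mol: a difference of 6.3 kcal/mol, and the methoxycarbonyl member lies lower. Subtracting the methoxycarbonyl member's reaction energy from the methyl member's gives the energy of a formal exchange: the methyl member's reaction forwards, the methoxycarbonyl member's backwards. From electronic energy to free energy, +16.5 kcal/mol is the shift of the methoxycarbonyl member's reaction energy and +16.0 kcal/mol that of the methyl member's; that takes the difference from +6.8 kcal/mol to +6.3 kcal/mol: a change of 0.5 kcal/mol. For 570 pairs from 377 reactions of the class, the median shift of a reaction energy is 17.1 kcal/mol in size, the median change of a difference 0.7 kcal/mol; eight in ten differences change by 1.3 kcal/mol or less; 447 pairs can be ranked in electronic energy, and in free energy the ranking is unchanged in 418, reversed in 1 and lost, as too close, in 28; this pair is part of that count. Given a further pair from this class, no correction is applied: the difference in electronic energy is taken over in free energy, and eight times out of ten that misses by 1.3 kcal/mol or less; of the 447 ranked pairs the ranking survives in 418; the 0.7 kcal/mol of a difference compares with 17.1 kcal/mol for a reaction energy on its own: at least double; agreement between the two settings is counted; the accuracy of the harmonic treatment is a separate matter. For this pair the rule is off by 0.5 kcal/mol, a miss within the 1.3 kcal/mol that covers eight pairs in ten; the methoxycarbonyl member stays the lower member, in electronic energy and in free energy.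

How often such an estimate holds was counted on some computed cases of the class; for further cases it may hold less often.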